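Which groups sit at the reacting atoms of `[H]/N=[CH:8]\[C:3](N)=[CH:4]/[NH2:7]>>N[C:3]#[CH:4].[H]/N=[CH:8]\[NH2:7]`? C3 carries an amino group and the imine carbon C8, and a double bond joins it to C4, a carbon with one hydrogen and the amino nitrogen N7. A carbon-nitrogen bond forms, a carbon-carbon bond breaks, a carbon-nitrogen bond breaks and a carbon-carbon double bond becomes a triple bond: this pattern the step shares with the other members of its class, steps that start from one molecule, all from a public data set, all recomputed alike. In the steps of one class the same bonds change and the same ones share an atom; the members have at most 10 non-hydrogen atoms.

What kind of molecule is the reactant? It is an open chain without a ring, six non-hydrogen atoms in all: three carbons and three nitrogens. Both carbons of its alkene bear an amino group. C8 holds one hydrogen and a double bond to an imine nitrogen, which bears one hydrogen of its own. N7 holds two hydrogens.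

Which bonds change, and between which atoms? The chain runs C8, C3, C4, N7, and the new bond N7-C8 forms between its two ends. C3-C8 breaks, N7-C4 breaks, and C3-C4 rises to a triple bond. At the saddle point the reacting atoms C3, C4, N7 and C8 form a ring of four atoms.

What leaves the step? Two molecules do. In `N[C:3]#[CH:4]` C3 bears the amino group and the triple bond, and C4 bears one hydrogen. In `[H]/N=[CH:8]\[NH2:7]` C8 bears the imine nitrogen, one hydrogen and N7 as its amino group.

Electronic energies in the gas phase, barriers from the minimum at the reactant end of the path; both levels on geometries from B3LYP-D3(BJ)/def2-SVP. This step's barrier reads 90.0 kcal/mol at M06-2X/def2-TZVP and 89.2 kcal/mol at ωB97M-V/def2-TZVP, a move by -0.8 kcal/mol. In its class, 56 steps computed alike, the same change comes to -1.4 kcal/mol in the median and to between -2.4 kcal/mol and -0.4 kcal/mol in eight of ten: this step lies inside that span. For a next step of this class computed alike, add the class's median to its barrier at M06-2X/def2-TZVP and allow 1.0 kcal/mol either way for the barrier at ωB97M-V/def2-TZVP: it held in eight of ten or more of these steps. Left as it stands, this step's 90.0 kcal/mol at M06-2X/def2-TZVP lies 0.8 kcal/mol from its barrier at ωB97M-V/def2-TZVP; with the median added the sum reads 88.6 kcal/mol and misses by 0.6 kcal/mol: within the allowance. This step belongs to the 56 steps counted.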